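`COC(=O)[C:1]1=[C:5](C(F)(F)F)[N:3](C)[C:7](=[O:9])[C:4]1=O>>COC(=O)[C:1](/[C:5](C(F)(F)F)=[N:3]/C)=[C:4]=O.[C-:7]#[O+:9]`

`COC(=O)[C:1]1=[C:5](OC(C)C)[N:3](C)[C:7](=[O:9])[C:4]1=[O:8]>>COC(=O)[C:1](/[C:5](OC(C)C)=[N:3]/C)=[C:4]=[O:8].[C-:7]#[O+:9]`

Each of the two reactions drawn here, read from left to right, is a loss of carbon monoxide from a pyrrole-2,3-dione to an imidoylketene.

The one change between the two structures is the group on C5: a trifluoromethyl group in the trifluoromethyl member, an isopropoxy group, attached through its oxygen, in the isopropoxy member. Everything else in the drawings is identical.

Each reactant is a five-membered ring of one nitrogen and four carbons. Going round it: C1 carries the methyl ester group and is double-bonded to C5; C5 carries the varied group and is bonded to N3; N3 carries a methyl group and is bonded to C7; C7 is a carbonyl carbon, double-bonded to O9 and bonded to C4; C4 is a second carbonyl carbon, bonded back to C1.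

In both members two bonds break, N3-C7 and C7-C4, which takes C7 and O9 out of the ring. Atoms that start apart stay apart. In the open chain left behind, N3-C5 rises to a double bond, C1-C5 drops to a single bond and C4-C1 rises to a double bond. C7-O9 ends as the triple bond of carbon monoxide.

Note for later: C5 is in neither breaking bond, but it is directly bonded to N3, an atom that loses a bond, and its own bonds to N3 and C1 change order. The varied group sits right on that atom.

The products are carbon monoxide and an open-chain imidoylketene. In the ketene, C5 keeps the varied group and is double-bonded to the methyl-bearing N3, while C1 keeps the ester group and is double-bonded to C4, which keeps its oxygen.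

The geometries come from B3LYP-D3(BJ)/def2-SVP for both kinds of energy, the harmonic frequencies from the same level; the numbers compared are barriers at B3LYP-D3(BJ)/def2-SVP in the gas phase; gaps of 1.0 kcal/mol or less are left uncalled; the zero of both barriers is the reactant at its lowest located minimum; 298.15 K and 1 atm, ideal gas, are the conditions of the free energies.

The trifluoromethyl member comes to a barrier of 43.3 kcal/mol in electronic energy, the isopropoxy member to one of 47.0 kcal/mol; the gap is 3.7 kcal/mol, and the lower barrier is the trifluoromethyl member's.

In free energy the calculation gives 39.3 kcal/mol for the trifluoromethyl member and 42.7 kcal/mol for the isopropoxy member; between the two lies a gap of 3.4 kcal/mol, the trifluoromethyl member being the lower.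

With the change of the kind of energy the trifluoromethyl member's barrier moves by -4.0 kcal/mol and the isopropoxy member's by -4.3 kcal/mol; with its sign, as the isopropoxy member's barrier less the trifluoromethyl member's, the gap reads +3.7 kcal/mol and then +3.4 kcal/mol: a move of 0.3 kcal/mol.

With 218 pairs of 155 reactions of this class counted, a single barrier moves by a median of 4.6 kcal/mol, the gap of a pair by a median of 0.3 kcal/mol, signs left aside; eight of ten gaps stay within 0.7 kcal/mol; where the gap is called in electronic energy, in 152 pairs, the order holds in free energy in 146, turns in none and is too close to call in 6; this pair is one of those counted.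

For a further pair of this class, what the gap is in electronic energy serves as the estimate in free energy, and eight of ten stay within 0.7 kcal/mol of that; the barriers themselves move at least twice as far: 4.6 kcal/mol in the median against 0.3 kcal/mol; these numbers are on the change of the kind of energy alone, not on how true the harmonic treatment is.

For this pair the gap's move is 0.3 kcal/mol: within the 0.7 kcal/mol that covers eight cases of ten; the trifluoromethyl member has the lower barrier in electronic energy and in free energy alike: the order holds.

How often such an estimate holds was counted on some computed cases of the class; for further cases it may hold less often.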